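`[RhH2+:1]<-1<-2(<-[P:5](C(C)C)(C(C)C)CC[P:8]2(C(C)C)C(C)C)(<-[OH:6]C)<-[CH:3]([C@](C/C=C/C(C)(C)O)([OH:4])C)=[CH2:7]1`

The organic partner is a terminal alkene held side-on on rhodium through C3 and C7, with C3 bonded to a carbinol carbon that bears the hydroxyl O4, a methyl group and a chain with an internal alkene and a tertiary alcohol at its far end. The step runs as follows: `[RhH2+:1]<-1<-2(<-[P:5](C(C)C)(C(C)C)CC[P:8]2(C(C)C)C(C)C)(<-[OH:6]C)<-[CH:3]([C@](C/C=C/C(C)(C)O)([OH:4])C)=[CH2:7]1>>[RhH+:1]<-1(<-[OH:6]C)([C@@H:3]([C@]([OH:4])(C)C/C=C/C(O)(C)C)[CH3:7])<-[P:8](CC[P:5]1(C(C)C)C(C)C)(C(C)C)C(C)C`. The step is a hydride shift from a cationic rhodium dihydride to the end carbon of a bound alkene. In the starting complex Rh1 carries bis(diisopropylphosphino)ethane and methanol. The energies and structures were taken from a neural network potential, OrbMol v2. The complex is a singly charged cation, computed without a counterion. One arrangement of the ligands was computed. The alkene starts lined up with the bond from Rh1 to H1, so no turn is in the barrier. C7-H1 forms, and Rh1-H1 and Rh1-C7 pass into an agostic contact. After the shift C7 is a methyl group, and C3 remains on Rh1 as a secondary alkyl. At the end H1 and C7 are held by Rh1 in an agostic contact that is not drawn.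

The blind forecast, made from the structures, the kind of step and a remark on the starting form, with no number in hand, took the metal for an electron-poor cationic centre that gripped the alkene tightly. It judged H1 already lined up with the alkene, needing only a small rotation and a slight contraction, and held that such shifts from saturated dihydrides ran easily. C7 was unhindered, which promised smooth delivery, but C3 was to end as a secondary alkyl beside a fully substituted carbinol carbon, pressing on the isopropyl groups on phosphorus, and that cost was taken to raise the barrier a little and trim the driving force. The methanol and the neighbouring hydroxyl at O4 were credited with some stabilisation, without changing the character of the step. The forecaster called the barrier small and the step clearly downhill, with a strong carbon-hydrogen bond and a metal-alkyl bond gained for a metal-hydride bond and the alkene pi bond. The driving force was tempered by a product short of a ligand, able to fill its open site only with a weak agostic contact or a weak oxygen contact. An early saddle point was foreseen, with Rh1-H1 stretched only modestly.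

The calculation then gave its own account. OrbMol v2 imitates ωB97M-V/def2-TZVPD; a small network trained at that level on similar steps corrected its electronic energies. The electronic energies hold no zero-point energy, and a hydrogen moves in this step. Gas-phase electronic energy is meant, counted from the starting minimum. The step requires a climb of 3.1 kcal/mol to the saddle point. One initial conformer underlies the barrier. The forecast of 6.0 kcal/mol for the barrier ended up 2.9 kcal/mol too high. The second minimum sits 6.6 kcal/mol below the first, which leaves a return barrier of 9.7 kcal/mol. The forecast of -11.0 kcal/mol for the end minus the start proved 4.4 kcal/mol too low.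

Rh1-H1 is 1.57 Å before the step, 1.61 Å at the saddle and 1.87 Å after the step. On Rh1-H1 in the transition state the forecaster named 1.63 Å, which is 0.02 Å too long. Before the step Rh1-C7 is 2.26 Å, at the saddle point 2.23 Å, after the step 2.34 Å. Before the step the angle Rh1-H1-C7 is 72°, at the transition state about 90°, after the step 98°. C7-H1 is 1.17 Å after the step. No length is given for C7-H1 in the transition state, where the method is less sure. Before the step C3-C7 is 1.38 Å, at the transition state 1.42 Å, after the step 1.50 Å. Rh1-C3 is 2.17 Å at the transition state and 2.08 Å after the step. Rh1-P8 comes to 2.36 Å in the transition structure, against 2.41 Å before the step and 2.25 Å after the step. Before the step Rh1-P5 is 2.28 Å, at the saddle point 2.31 Å, after the step 2.37 Å. The methanol oxygen carries H6, and the hydroxyl O4 sits on the carbon bonded to C3. At the transition state the contact H6···O4 stands at 1.7 Å; it is 1.8 Å before the step and 1.7 Å after the step.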